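Groups on the reacting atoms first, as drawn in `CC(=O)O[C:5]1=[CH:4][C@@H:2](C)[N:8]=[N:1][CH2:7]1>>CC(=O)O[C:5](/[CH:4]=[CH:2]\C)=[CH2:7].[N:8]#[N:1]`. The step drawn here, read from left to right, is a retro-Diels-Alder loss of dinitrogen from a 3,6-dihydropyridazine to a diene. The reactant is a six-membered ring of four carbons and two nitrogens: C5, C4, C2, N8, N1, C7 in that order, closing back on C5. C2 holds a methyl group and one hydrogen, and it is the one stereocentre of the molecule, drawn with a defined configuration. C5 holds the ester group through its oxygen: an acetate, with the carbonyl carbon and its methyl group outside the ring. C4 holds one hydrogen, and C7 is a methylene carbon with two hydrogens. Two ring bonds are double as drawn, C4-C5 and N1-N8, and they lie opposite each other. C2 and C7 are the two carbons that link them, each with one single bond to a nitrogen.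

Two bonds break: C2-N8 and C7-N1. These are the only carbon-nitrogen bonds in the molecule, so the two nitrogens are lost from the ring as one unit. N1-N8 is a triple bond in the dinitrogen molecule. C4-C5 drops to a single bond. C2-C4 rises to a double bond, and C5-C7 rises to a double bond. The organic product is an open chain, C7, C5, C4, C2 in a row, with a new double bond at each of its two ends. C7 is now a terminal methylene, C5 bears the ester group, and C2 bears its methyl group and is no longer a stereocentre. The C2-C4 double bond is drawn cis, with the methyl group and C5 on the same side. No bond of the ester group changes.

Both barriers count from the reactant at its lowest located minimum, at B3LYP-D3(BJ)/def2-SVP in the gas phase, with geometries and harmonic frequencies of that level; in this class one molecule passes through the saddle point. The energy that vibrations keep at absolute zero, the zero-point energy, differs between starting point and saddle point: that difference is added. This reaction's barrier: 13.4 kcal/mol in electronic energy, 11.5 kcal/mol with zero-point energy; the correction is -1.9 kcal/mol. 337 reactions of the class are counted: their median correction is -1.8 kcal/mol, and four of five run from -2.0 kcal/mol to -1.6 kcal/mol. What to try on a further reaction of the class: take off 1.8 kcal/mol, allow a margin of 0.2 kcal/mol; at least four cases in five stayed inside that. Here: 13.4 kcal/mol less 1.8 kcal/mol leaves 11.6 kcal/mol, against 11.5 kcal/mol computed: 0.1 kcal/mol apart, inside the margin.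

How often such an estimate holds was counted on some computed cases of the class; for further cases it may hold less often.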